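A: The forecaster could see the two drawn structures, `[H]/[N:1]=[C:7](\O)[CH:8](O)[C:5]#N` and `N#CN/C(O)=C/O`, the bonds that change, and the method; it could see no energy, no distance and no bond order from the calculation.

B: What do the drawings alone say?

A: The cyano carbon C5 sits on C8, the saturated carbon that also bears a hydroxyl group. C7 carries the other hydroxyl group and is doubly bonded to N1. In the product C5 sits on N1. C8-C5 breaks and N1-C5 forms. C7-N1 drops to a single bond, C8-C7 rises to a double bond, and no hydrogen moves.

B: And the reacting atoms?

A: N1, C7, C8 and C5 form a ring of four atoms at the transition state.

B: How did the forecaster reason toward a barrier?

A: The forecaster reasoned that such a shift should be costly, because the migrating carbon would have to bond to two ends only one atom apart, with poor overlap. It thought the cyano group could take on cyanide character as it loosened, while the remaining three-atom unit would become cation-like. The forecaster mistakenly argued that both hydroxyl groups and the nitrogen lone pair would spread that positive charge; only the hydroxyl on C8 can do so by conjugation, as the other sits on the unit's middle carbon and the imine lone pair lies outside the π system. It expected this help to be limited, since separating charge without a medium should still cost energy.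

B: And the geometry?

A: The forecaster pictured a roughly symmetric bridge, with both bonds to C5 expected to be stretched well past bonding length and the breaking one expected to be the longer. The forecaster concluded that the transition state would be central between the two ends.

B: Then start with the geometry. Where is C5 at the saddle point?

A: On the nitrogen side, the optimised structure has an N1-C5 distance of 1.50 Å at the transition state, against an N1-C5 distance of 1.33 Å at the product end of the path. The blind forecast of 2.10 Å for N1-C5 at the transition state was 0.60 Å too long.

B: And the bond to C8?

A: It begins with a C8-C5 distance of 1.47 Å at the reactant end of the path, and the saddle point shows a C8-C5 distance of 1.86 Å at the transition state. For this second distance, the forecast of 2.20 Å for C8-C5 was 0.34 Å too long.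

B: Distances are one measure. What do the bond orders say?

A: A convention to begin with: the charges are IAO charges and the bond orders are of Wiberg's kind, in the IAO basis, at B3LYP-D3(BJ)/def2-SVP. By that measure N1-C5 stands at 71% of its change in bond order at the transition state, and C8-C5 stands at 47% of its change in bond order. The framework carries a C8-C7 bond order of 1.10 and a C7-N1 bond order of 1.44.

B: Where does that place the saddle point along the path?

A: In the calculation the two forming and breaking bonds have made 59% of their change in bond order on average. On the position: the blind forecast that the transition state would be central holds: the saddle point is central.

B: Is there any intermediate stop?

A: The path has a single stage.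

B: Now the energies. How are they counted?

A: The convention is this: unless something else is named, an energy here is an electronic energy at M06-2X/def2-TZVP on geometries from B3LYP-D3(BJ)/def2-SVP in the gas phase, and a barrier is counted from the minimum at the reactant end of the path. Between the two ends the calculation finds a reaction energy of 11.2 kcal/mol in electronic energy between the minima at the two ends of the path at M06-2X/def2-TZVP//B3LYP-D3(BJ)/def2-SVP in the gas phase.

B: And how high is the climb?

A: The four-atom ring comes with a barrier of 68.5 kcal/mol in electronic energy above the minimum at the reactant end of the path at M06-2X/def2-TZVP//B3LYP-D3(BJ)/def2-SVP in the gas phase. As for the height, the blind forecast of 42.0 kcal/mol for the barrier in electronic energy above the minimum at the reactant end of the path at M06-2X/def2-TZVP//B3LYP-D3(BJ)/def2-SVP in the gas phase was 26.5 kcal/mol too low.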